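`[CH:8]#[N+:9][O-:5].COC(=O)[C:4]#[C:2]c1ccccc1`

The bonds change within a ring of five reacting atoms at the saddle point: C8, N9 and O5 of `C#[N+][O-]`, and C4 and C2 of `COC(=O)C#Cc1ccccc1`. The whole step reads `[CH:8]#[N+:9][O-:5].COC(=O)[C:4]#[C:2]c1ccccc1>>COC(=O)[c:4]1[cH:8][n:9][o:5][c:2]1-c1ccccc1`. In the three-atom partner, C8 carries a hydrogen, N9 bears the formal positive charge and O5 the formal negative one. In the alkyne, C4 carries the methyl ester group and C2 the phenyl group. The new bond C8-C4 forms at the carbon end of the three-atom unit, and the new bond O5-C2 forms at its oxygen end. The product `COC(=O)[c:4]1[cH:8][n:9][o:5][c:2]1-c1ccccc1` therefore has the ester group on the ring carbon next to C8 and the phenyl group on the ring carbon next to O5.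

The saddle point and the minima on both sides of it were optimised at B3LYP-D3(BJ)/def2-SVP in the gas phase; every other level discussed below is a single point on those structures. Two questions are open for this case. How high is the barrier at the level of the optimisation and at each of the other levels? By how much does each of the other levels differ from the level of the optimisation?

A convention comes before the energies: unless something else is named, an energy here is an electronic energy at B3LYP-D3(BJ)/def2-SVP in the gas phase, and a barrier is counted from the separated molecules. On the matter of the barrier, keeping the structures of the saddle point and of the minima on both sides as B3LYP-D3(BJ)/def2-SVP gave them, the barrier in electronic energy above the separated molecules in the gas phase is 8.0 kcal/mol at B3LYP-D3(BJ)/def2-SVP, 13.9 kcal/mol at ωB97X-D/6-311+G(d,p) and 15.4 kcal/mol at ωB97X-D/def2-TZVP.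

The reaction energy is treated apart. The calculation finds a reaction energy in electronic energy between the separate, relaxed molecules of the two sides at B3LYP-D3(BJ)/def2-SVP in the gas phase that comes to -86.9 kcal/mol. The single point with the triple-split Pople-type basis yields a reaction energy in electronic energy between the separate, relaxed molecules of the two sides at ωB97X-D/6-311+G(d,p)//B3LYP-D3(BJ)/def2-SVP in the gas phase that comes to -86.3 kcal/mol. The remaining level returns a reaction energy in electronic energy between the separate, relaxed molecules of the two sides at ωB97X-D/def2-TZVP//B3LYP-D3(BJ)/def2-SVP in the gas phase that comes to -85.2 kcal/mol.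

What remains is the shift of the barrier against the level of the optimisation, in the same order of levels. For this saddle point, going from B3LYP-D3(BJ)/def2-SVP to ωB97X-D/6-311+G(d,p)//B3LYP-D3(BJ)/def2-SVP, in electronic energy in the gas phase, raises the barrier, counted from the separated molecules, by 5.9 kcal/mol. Likewise, going from B3LYP-D3(BJ)/def2-SVP to ωB97X-D/def2-TZVP//B3LYP-D3(BJ)/def2-SVP, in electronic energy in the gas phase, raises the barrier, counted from the separated molecules, by 7.4 kcal/mol.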